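I read the groups first. I start from the drawing: `COC/[C:8](=[CH:9]/[CH:1]=[N:2]/C)[O:7][C:4](C)=O>>COC[C:8](/[CH:9]=[CH:1]\[N:2](C)[C:4](C)=O)=[O:7]`. On the left, N2 carries a methyl group and a double bond to C1. C1 is joined to C9, and C9 is double-bonded to C8. C8 carries a methoxymethyl group and O7. O7 carries C4, the acetyl carbon, with its methyl group and its carbonyl oxygen. On the right, C4 sits on N2, and O7 is a ketone oxygen on C8.

So N2-C4 forms and O7-C4 breaks. C8-O7 rises to a double bond. C1-C9 rises to a double bond. N2-C1 drops to a single bond. C9-C8 drops to a single bond.

The step drawn here, read from left to right, is a 1,5-shift of an acyl group from oxygen to nitrogen.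

What would the structures alone promise? The forecaster reasoned that the new ketone at C8 would bring stabilization. It judged the new nitrogen-carbonyl bond to be stronger than the oxygen-carbonyl bond lost. It reasoned that the conjugated acylated enamine would add to that. The step should be clearly exothermic. For the climb, the forecaster pictured a cyclic transition state with N2 attacking C4 as O7-C4 stretches. The acyl carbon should become tetrahedral-like, and the conjugated chain should rehybridize. It reasoned that no solvent or base would help the migration. The downhill character should ease the climb somewhat.

Time for energies. The level is ωB97M-V/def2-TZVP//B3LYP-D3(BJ)/def2-SVP in the gas phase and the energies are given in electronic energy, unless something else is named; a barrier is counted from the reactant at its lowest located minimum. The calculation finds an 11.4 kcal/mol barrier in electronic energy above the reactant at its lowest located minimum at ωB97M-V/def2-TZVP//B3LYP-D3(BJ)/def2-SVP in the gas phase. The blind forecast of 27.0 kcal/mol for the barrier in electronic energy above the reactant at its lowest located minimum at ωB97M-V/def2-TZVP//B3LYP-D3(BJ)/def2-SVP in the gas phase was 15.6 kcal/mol too high.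

I go through the kinds of energy one at a time. Next on my list stands an 11.4 kcal/mol barrier in electronic energy with zero-point energy above the reactant at its lowest located minimum at ωB97M-V/def2-TZVP//B3LYP-D3(BJ)/def2-SVP in the gas phase. Enthalpy gives a 10.6 kcal/mol barrier in enthalpy above the reactant at its lowest located minimum at ωB97M-V/def2-TZVP//B3LYP-D3(BJ)/def2-SVP in the gas phase. Free energy comes next, and I write down a 13.2 kcal/mol barrier in free energy (harmonic, 1 atm) above the reactant at its lowest located minimum at ωB97M-V/def2-TZVP//B3LYP-D3(BJ)/def2-SVP in the gas phase. The treatment of low modes gives a 12.6 kcal/mol barrier in free energy (low modes after Grimme, 1 atm) above the reactant at its lowest located minimum at ωB97M-V/def2-TZVP//B3LYP-D3(BJ)/def2-SVP in the gas phase.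

A standard state fixes the concentration or pressure at which each species counts in a free energy, and for a dissolved species that is a fixed concentration. Now the molar standard state. I note a 13.2 kcal/mol barrier in free energy (harmonic, 1 M) above the reactant at its lowest located minimum at ωB97M-V/def2-TZVP//B3LYP-D3(BJ)/def2-SVP in the gas phase. With the low modes treated, I note a 12.6 kcal/mol barrier in free energy (low modes after Grimme, 1 M) above the reactant at its lowest located minimum at ωB97M-V/def2-TZVP//B3LYP-D3(BJ)/def2-SVP in the gas phase.

I keep the geometries and change the method. With the saddle point and the minima on both sides kept as optimised at B3LYP-D3(BJ)/def2-SVP, the barrier in electronic energy above the reactant at its lowest located minimum in the gas phase comes to 8.7 kcal/mol at B3LYP-D3(BJ)/def2-SVP, 12.3 kcal/mol at B3LYP/6-31G(d), 12.1 kcal/mol at M06-2X/def2-TZVP and 11.4 kcal/mol at ωB97M-V/def2-TZVP. Two of these I compare with the geometry's own method. In electronic energy in the gas phase, the change from B3LYP-D3(BJ)/def2-SVP to B3LYP/6-31G(d)//B3LYP-D3(BJ)/def2-SVP raises the barrier, counted from the reactant at its lowest located minimum, by 3.6 kcal/mol. In electronic energy in the gas phase, the change from B3LYP-D3(BJ)/def2-SVP to M06-2X/def2-TZVP//B3LYP-D3(BJ)/def2-SVP raises the barrier, counted from the reactant at its lowest located minimum, by 3.4 kcal/mol.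

Solvent comes last. Going from the gas phase to a conductor-like polarizable continuum model of acetonitrile at B3LYP-D3(BJ)/def2-SVP, in electronic energy, lowers the barrier, counted from the reactant at its lowest located minimum, by 1.3 kcal/mol, and going from the gas phase to the SMD (solvation model based on density) continuum model of acetonitrile at B3LYP-D3(BJ)/def2-SVP, in electronic energy, lowers the barrier, counted from the reactant at its lowest located minimum, by 1.6 kcal/mol. Going from the gas phase to a conductor-like polarizable continuum model of toluene at B3LYP-D3(BJ)/def2-SVP, in electronic energy, moves the barrier, counted from the reactant at its lowest located minimum, by 0.7 kcal/mol, which counts as about the same, and going from the gas phase to the SMD (solvation model based on density) continuum model of toluene at B3LYP-D3(BJ)/def2-SVP, in electronic energy, lowers the barrier, counted from the reactant at its lowest located minimum, by 1.5 kcal/mol.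

Where does the step lead? The path ends with a reaction energy in electronic energy between the minima at the two ends of the path at ωB97M-V/def2-TZVP//B3LYP-D3(BJ)/def2-SVP in the gas phase that comes to -6.8 kcal/mol. I also have a reaction energy in electronic energy between the minima at the two ends of the path at B3LYP-D3(BJ)/def2-SVP in the gas phase that comes to -8.1 kcal/mol. I note a reaction energy in electronic energy between the separate, relaxed molecules of the two sides at ωB97M-V/def2-TZVP//B3LYP-D3(BJ)/def2-SVP in the gas phase that comes to -8.4 kcal/mol. The blind forecast of -20.0 kcal/mol for the reaction energy in electronic energy between the separate, relaxed molecules of the two sides at ωB97M-V/def2-TZVP//B3LYP-D3(BJ)/def2-SVP in the gas phase was 11.6 kcal/mol too low.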